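On the left of `CO[C:1]1=[CH:4][C@@:5]2(C)[CH:9]=[CH:11][C@@H:10]1[C:2](=O)[O:6]2>>CO[c:1]1[cH:10][cH:11][cH:9][c:5](C)[cH:4]1.O=[C:2]=[O:6]`, C5 carries a methyl group and is bonded to the ring oxygen O6, while C10 carries one hydrogen and is bonded to C1, which bears the methoxy group. C2 is a carbonyl carbon joined to both C10 and O6, so C2 and O6 make a short bridge from C10 across to C5. Two bonds must break, C10-C2 and C5-O6. C2 leaves with both its oxygens as `O=C=O`, and the six carbons C1, C4, C5, C9, C11 and C10 remain as the ring of `CO[c:1]1[cH:10][cH:11][cH:9][c:5](C)[cH:4]1`. On the left, C1-C4 and C11-C9 are drawn as double bonds; on the right, all six ring bonds are drawn alike. As drawn, from left to right, this step is a retro-Diels-Alder loss of carbon dioxide from the bicyclic adduct of a 2-pyrone and an alkyne.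

The structures for this step were found once: the saddle point and the minima on both sides were optimised at B3LYP-D3(BJ)/def2-SVP in the gas phase. Every other level is a single point on those same structures. How high is the pass that this step has to cross? How far does that number shift when the structures stay put and only the level changes? And what does each level say about the energy of the whole step?

Unless something else is named, an energy here is an electronic energy at B3LYP-D3(BJ)/def2-SVP in the gas phase, and a barrier is counted from the reactant at its lowest located minimum. Take the dispersion term on its own to begin with: at B3LYP-D3(BJ)/def2-SVP, in electronic energy, the D3(BJ) dispersion term moves the barrier, counted from the reactant at its lowest located minimum, by 0.5 kcal/mol, which counts as about the same. What does a change of basis set do, with the functional kept? Here, going from B3LYP-D3(BJ)/def2-SVP to B3LYP-D3(BJ)/def2-TZVP//B3LYP-D3(BJ)/def2-SVP, in electronic energy in the gas phase, lowers the barrier, counted from the reactant at its lowest located minimum, by 1.8 kcal/mol. The next case changes the method and keeps the basis set: going from B3LYP-D3(BJ)/def2-SVP to ωB97X-D/def2-SVP//B3LYP-D3(BJ)/def2-SVP, in electronic energy in the gas phase, raises the barrier, counted from the reactant at its lowest located minimum, by 4.9 kcal/mol. One level remains, and it changes both method and basis set: going from B3LYP-D3(BJ)/def2-SVP to ωB97M-V/def2-TZVP//B3LYP-D3(BJ)/def2-SVP, in electronic energy in the gas phase, raises the barrier, counted from the reactant at its lowest located minimum, by 4.7 kcal/mol.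

Now the barriers themselves, in the same order. The starting point for all these shifts is a 10.5 kcal/mol barrier at B3LYP-D3(BJ)/def2-SVP in the gas phase, in electronic energy, above the reactant at its lowest located minimum. With the dispersion term left out, the calculation has an 11.0 kcal/mol barrier at B3LYP/def2-SVP//B3LYP-D3(BJ)/def2-SVP in the gas phase, in electronic energy, above the reactant at its lowest located minimum. The change of basis set leads to an 8.7 kcal/mol barrier at B3LYP-D3(BJ)/def2-TZVP//B3LYP-D3(BJ)/def2-SVP in the gas phase, in electronic energy, above the reactant at its lowest located minimum. The change of method comes out at a 15.4 kcal/mol barrier at ωB97X-D/def2-SVP//B3LYP-D3(BJ)/def2-SVP in the gas phase, in electronic energy, above the reactant at its lowest located minimum. The level that changes both stands at a 15.2 kcal/mol barrier at ωB97M-V/def2-TZVP//B3LYP-D3(BJ)/def2-SVP in the gas phase, in electronic energy, above the reactant at its lowest located minimum.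

The other end of the step remains, with `COC1=C[C@@]2(C)C=C[C@@H]1C(=O)O2` on one side and the two separate molecules on the other. The geometry's own level has a reaction energy of -43.9 kcal/mol at B3LYP-D3(BJ)/def2-SVP in the gas phase, in electronic energy, between the separate, relaxed molecules of the two sides. Leaving out the dispersion term gives a reaction energy of -49.6 kcal/mol at B3LYP/def2-SVP//B3LYP-D3(BJ)/def2-SVP in the gas phase, in electronic energy, between the separate, relaxed molecules of the two sides. The change of basis set comes to a reaction energy of -48.9 kcal/mol at B3LYP-D3(BJ)/def2-TZVP//B3LYP-D3(BJ)/def2-SVP in the gas phase, in electronic energy, between the separate, relaxed molecules of the two sides. The change of method brings a reaction energy of -40.3 kcal/mol at ωB97X-D/def2-SVP//B3LYP-D3(BJ)/def2-SVP in the gas phase, in electronic energy, between the separate, relaxed molecules of the two sides. The level that changes both closes the series with a reaction energy of -39.2 kcal/mol at ωB97M-V/def2-TZVP//B3LYP-D3(BJ)/def2-SVP in the gas phase, in electronic energy, between the separate, relaxed molecules of the two sides.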